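`O=[C:6]([OH:5])[CH3:1].C#[C:9][C:8](C)=O`

A ring of six reacting atoms, C1, H1, C9, C8, O5 and C6, stands at the saddle point of the step `O=[C:6]([OH:5])[CH3:1].C#[C:9][C:8](C)=O>>O=[C:6]=[CH2:1].C#[CH:9].C[C:8](=O)[OH:5]`. Two molecules enter and three leave. In `CC(=O)O`, the methyl carbon C1 carries H1 and the carbonyl carbon C6 carries the hydroxyl oxygen O5. In `C#[C:9][C:8](C)=O`, the carbonyl carbon C8 is bonded to C9 of the triple bond. Three bonds break: C1-H1, C6-O5 and C8-C9. Two bonds form: H1-C9 and O5-C8. H1 thus passes from C1 to C9, and O5 passes from C6 to C8. C1-C6 rises to a double bond. On the product side, `[CH2:1]=[C:6]=O` holds C1 and C6, `C#[CH:9]` holds C9 with the former H1, and `CC(=O)O` holds C8 with O5.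

The saddle point and the minima on both sides were optimised at B3LYP-D3(BJ)/def2-SVP. How high does the saddle point lie above the separated molecules, what energy separates the two sides of the reaction, and how far do these numbers differ from level to level? The level is B3LYP-D3(BJ)/def2-SVP in the gas phase and the energies are given in electronic energy, unless something else is named; a barrier is counted from the separated molecules. For the saddle point, the calculation gives a barrier of 79.5 kcal/mol in electronic energy above the separated molecules at B3LYP-D3(BJ)/def2-SVP in the gas phase. The two sides of the step are separated by a reaction energy of 30.5 kcal/mol in electronic energy between the separate, relaxed molecules of the two sides at B3LYP-D3(BJ)/def2-SVP in the gas phase.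

Single points on those optimised structures come next. The saddle point now comes out with a barrier of 87.6 kcal/mol in electronic energy above the separated molecules at M06-2X/def2-TZVP//B3LYP-D3(BJ)/def2-SVP in the gas phase. Between the two sides stands a reaction energy of 26.5 kcal/mol in electronic energy between the separate, relaxed molecules of the two sides at M06-2X/def2-TZVP//B3LYP-D3(BJ)/def2-SVP in the gas phase. In electronic energy in the gas phase, the change from B3LYP-D3(BJ)/def2-SVP to M06-2X/def2-TZVP//B3LYP-D3(BJ)/def2-SVP raises the barrier, counted from the separated molecules, by 8.0 kcal/mol.

The remaining single points use ωB97M-V/def2-TZVP. Here the saddle point has a barrier of 87.8 kcal/mol in electronic energy above the separated molecules at ωB97M-V/def2-TZVP//B3LYP-D3(BJ)/def2-SVP in the gas phase. The two sides of the step stand apart by a reaction energy of 26.9 kcal/mol in electronic energy between the separate, relaxed molecules of the two sides at ωB97M-V/def2-TZVP//B3LYP-D3(BJ)/def2-SVP in the gas phase. In electronic energy in the gas phase, the change from B3LYP-D3(BJ)/def2-SVP to ωB97M-V/def2-TZVP//B3LYP-D3(BJ)/def2-SVP raises the barrier, counted from the separated molecules, by 8.2 kcal/mol.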